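The ring of reacting atoms has six members, and the labels in the drawn reaction name them: `COC(=O)[C:3]1=[CH:1]C[CH:6]=[CH:5]1.FC(F)C[CH:8]=[O:9]>>COC(=O)[C:3]1=[CH:5][C@H:6]2C[C@@H:1]1[C@@H:8](CC(F)F)[O:9]2`. Going round: C1, C3, C5, C6, O9, C8, then back to C1. As drawn, from left to right, this step is a hetero-Diels-Alder reaction of a diene with a heterodienophile.

Read the diene `COC(=O)[C:3]1=[CH:1]C[CH:6]=[CH:5]1` from its labels. It is a five-membered carbon ring: C1-C3 and C5-C6 are its double bonds, C3-C5 is the single bond joining them, the ester group stands on C3, and a methylene carbon links C1 to C6. The heterodienophile `[O:9]=[CH:8]CC(F)F` is an aldehyde; C8-O9 is its carbon-oxygen double bond, and C8 carries a chain ending in a difluoromethyl group. Two bonds form: C1-C8 and C6-O9. C1-C3 drops to a single bond, C5-C6 drops to a single bond, C8-O9 drops to a single bond, and C3-C5 rises to a double bond. The saddle point on this path is endo.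

How high is the barrier of this one saddle point? How far does the figure move from one kind of energy to the next? What do other levels give on the same geometries, and what do the continuum models do to it? Where does the step end?

Convention for everything below: energies are given in electronic energy at ωB97M-V/def2-TZVP//B3LYP-D3(BJ)/def2-SVP in the gas phase and a barrier is counted from the separated molecules, unless something else is named. In that frame the calculation gives a barrier of 18.6 kcal/mol above the separated molecules, in electronic energy at ωB97M-V/def2-TZVP//B3LYP-D3(BJ)/def2-SVP in the gas phase.

Now the kinds of energy, walking on from the bare electronic one. Zero-point energy comes next, with a barrier of 21.2 kcal/mol above the separated molecules, in electronic energy with zero-point energy at ωB97M-V/def2-TZVP//B3LYP-D3(BJ)/def2-SVP in the gas phase. Enthalpy has a barrier of 20.2 kcal/mol above the separated molecules, in enthalpy at ωB97M-V/def2-TZVP//B3LYP-D3(BJ)/def2-SVP in the gas phase. Free energy brings a barrier of 35.7 kcal/mol above the separated molecules, in free energy (harmonic, 1 atm) at ωB97M-V/def2-TZVP//B3LYP-D3(BJ)/def2-SVP in the gas phase. The low modes get their own treatment in the next figure, a barrier of 36.1 kcal/mol above the separated molecules, in free energy (low modes after Grimme, 1 atm) at ωB97M-V/def2-TZVP//B3LYP-D3(BJ)/def2-SVP in the gas phase.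

The standard state is the last switch. The standard state of a free energy for a dissolved species is the reference concentration at which that species is counted. Switching it gives a barrier of 33.8 kcal/mol above the separated molecules, in free energy (harmonic, 1 M) at ωB97M-V/def2-TZVP//B3LYP-D3(BJ)/def2-SVP in the gas phase. With the low modes treated as before, the figure is a barrier of 34.2 kcal/mol above the separated molecules, in free energy (low modes after Grimme, 1 M) at ωB97M-V/def2-TZVP//B3LYP-D3(BJ)/def2-SVP in the gas phase.

Same geometries, other levels. Keeping the structures of the saddle point and of the minima on both sides as B3LYP-D3(BJ)/def2-SVP gave them, the barrier in electronic energy above the separated molecules in the gas phase is 12.8 kcal/mol at B3LYP-D3(BJ)/def2-SVP, 17.6 kcal/mol at M06-2X/6-311+G(d,p), 19.8 kcal/mol at M06-2X/def2-TZVP, 10.5 kcal/mol at PBE0-D3(BJ)/def2-SVP and 18.6 kcal/mol at ωB97M-V/def2-TZVP. Now each one against the level of the geometry. Set against B3LYP-D3(BJ)/def2-SVP, M06-2X/6-311+G(d,p)//B3LYP-D3(BJ)/def2-SVP raises the barrier, counted from the separated molecules, by 4.8 kcal/mol; both barriers are in electronic energy in the gas phase. The second basis set of that functional comes next: set against B3LYP-D3(BJ)/def2-SVP, M06-2X/def2-TZVP//B3LYP-D3(BJ)/def2-SVP raises the barrier, counted from the separated molecules, by 7.0 kcal/mol; both barriers are in electronic energy in the gas phase. In the opposite direction, set against B3LYP-D3(BJ)/def2-SVP, PBE0-D3(BJ)/def2-SVP//B3LYP-D3(BJ)/def2-SVP lowers the barrier, counted from the separated molecules, by 2.3 kcal/mol; both barriers are in electronic energy in the gas phase.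

Last come the continuum models, two for each of two solvents. For the first solvent, going from the gas phase to a conductor-like polarizable continuum model of acetonitrile at B3LYP-D3(BJ)/def2-SVP, in electronic energy, raises the barrier, counted from the separated molecules, by 2.9 kcal/mol, and going from the gas phase to the SMD (solvation model based on density) continuum model of acetonitrile at B3LYP-D3(BJ)/def2-SVP, in electronic energy, raises the barrier, counted from the separated molecules, by 3.4 kcal/mol. For the second, going from the gas phase to a conductor-like polarizable continuum model of toluene at B3LYP-D3(BJ)/def2-SVP, in electronic energy, raises the barrier, counted from the separated molecules, by 1.6 kcal/mol, and going from the gas phase to the SMD (solvation model based on density) continuum model of toluene at B3LYP-D3(BJ)/def2-SVP, in electronic energy, raises the barrier, counted from the separated molecules, by 2.2 kcal/mol.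

The step leads to `COC(=O)C1=C[C@H]2C[C@@H]1[C@@H](CC(F)F)O2`. The step carries a -0.6 kcal/mol reaction energy between the minima at the two ends of the path, in electronic energy at B3LYP-D3(BJ)/def2-SVP in the gas phase. The same step carries a -4.7 kcal/mol reaction energy between the minima at the two ends of the path, in electronic energy at ωB97M-V/def2-TZVP//B3LYP-D3(BJ)/def2-SVP in the gas phase.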